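`C[N+:2](=[CH2:1])[CH2-:4].C[CH:8]=[CH2:7]>>C[N:2]1[CH2:1][CH2:7][C@@H:8](C)[CH2:4]1`

`C/[N+:2]([CH2-:4])=[CH:1]/c1ccc(F)cc1.C[CH:8]=[CH2:7]>>C[N:2]1[CH2:4][C@H:8](C)[CH2:7][C@@H:1]1c1ccc(F)cc1`

The pair shown is made of two reactions of a single class: each time, from left to right as drawn, a 1,3-dipolar cycloaddition of an azomethine ylide to an alkene.

The hydrogen member and the 4-fluorophenyl member have the same alkene on the left-hand side, `[CH2:7]=[CH:8]C`, with its double bond between C7 and C8 and a methyl group on C8. Its partner on that side is in each case built on a chain of three atoms, C1, N2 and C4: C1 is doubly bonded to N2, which carries the positive formal charge, and C4 is a methylene end with the negative formal charge. The right-hand side of each reaction is one neutral molecule with a saturated five-membered ring of N2, C1, C7, C8 and C4. Two bonds form, C1-C7 and C4-C8. C1-N2 drops to a single bond, and C7-C8 drops to a single bond. The two double bonds and the two formal charges are gone. The one group that is changed sits on C1, an atom whose bonds change, and it stays there on both sides. In the hydrogen member it is a hydrogen atom, which makes C1 a methylene carbon. In the 4-fluorophenyl member it is a 4-fluorophenyl group, bonded directly to C1, with the fluorine on the phenyl ring at the position opposite that bond.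

The structures of reactants and products were optimised once, at B3LYP-D3(BJ)/def2-SVP, and their harmonic frequencies come from that level too; for both members the reaction energy is taken between the separate, relaxed molecules of the two sides, right-hand side less left-hand side; the level B3LYP-D3(BJ)/def2-SVP and the gas phase are common to the four reaction energies; lower means further towards the negative; at 1.0 kcal/mol or less apart, two reaction energies are too close to call; in the zero-point-corrected energy each molecule's electronic energy is raised by the zero-point energy of its harmonic vibrations. Taken in electronic energy, the reaction energy is -69.1 kcal/mol in the hydrogen member's case and -64.6 kcal/mol in the 4-fluorophenyl member's, so that the hydrogen member lies 4.5 kcal/mol lower. In the zero-point-corrected energy the hydrogen member shows a reaction energy of -62.5 kcal/mol, the 4-fluorophenyl member one of -59.0 kcal/mol, so that the hydrogen member lies 3.5 kcal/mol lower. The 4-fluorophenyl member's reaction energy less the hydrogen member's equals the energy of an exchange on paper, in which the 4-fluorophenyl member's reaction runs forwards and the hydrogen member's backwards. On going from electronic energy to the zero-point-corrected energy the reaction energy of the hydrogen member shifts by +6.6 kcal/mol, the one of the 4-fluorophenyl member by +5.6 kcal/mol; the difference between the two changes by 1.0 kcal/mol, from +4.5 kcal/mol to +3.5 kcal/mol. From 487 reactions of this class 603 pairs were formed and counted: by size, reaction energies shift by 5.3 kcal/mol in the median and differences change by 0.3 kcal/mol; eight in ten differences change by no more than 0.7 kcal/mol; a lower member is named in electronic energy in 488 pairs; in the zero-point-corrected energy that member stays lower in 478, gives way in none, and the call is too close in 10; the pairs counted for the class include this pair. If a further pair from the class is to be judged, take the difference in the zero-point-corrected energy to be its value in electronic energy: within 0.7 kcal/mol of that value eight times out of ten; the ranking is kept in 478 of 488 ranked pairs; single reaction energies are shifted at least twice as much, 5.3 kcal/mol against 0.3 kcal/mol in the median; agreement between the two settings is counted; the accuracy of the harmonic treatment is a separate matter. Held against that rule, this pair's difference changes by 1.0 kcal/mol, outside the rule's 0.7 kcal/mol; the ranking is the same both times: the hydrogen member lies lower in electronic energy and in the zero-point-corrected energy.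

How often such an estimate holds was counted on some computed cases of the class; for further cases it may hold less often.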